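Question: when `[CH2:9]=[CH:4]/[CH:6]=[CH:5]/OC(C)=O` and `O=C/[CH:2]=[CH:7]/Cl` join to give `CC(=O)O[C@H]1C=CC[C@@H](C=O)[C@@H]1Cl`, how high is the barrier, how long are the two new bonds at the saddle point, and where on the path does that point lie?

On seeing the structures, the forecaster pictured a single act of ring closure between the four-carbon chain of one molecule and the carbon-carbon double bond of the other. The forecaster reasoned that the acetoxy oxygen on C5 should push electron density toward the remote end C9. It thought that the aldehyde on C2 would make C7 the electrophilic carbon, and that the chlorine on C7 would partly offset this. To the forecaster the pairing of C5 with C7 and of C9 with C2 should go against the best polarization, so the step was expected to be somewhat slowed. The forecaster argued that C5 and C7 both carry substituents and should both be moderately rich in electrons (a mistake in the case of C7, which as the β carbon of an enal is electron-poor), so C5-C7 was expected to be the longer of the two new bonds and C9-C2 the shorter. With the cost of bringing two molecules into one included, the forecaster expected a free-energy barrier typical of a pairing of this kind. From the two lengths it had in mind, the forecaster concluded that the transition state should be central.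

Now the answer from the calculation. To fix the names, partner A is `[CH2:9]=[CH:4]/[CH:6]=[CH:5]/OC(C)=O`, which bears C4, C5, C6 and C9, and partner B is `O=C/[CH:2]=[CH:7]/Cl`, which bears C2 and C7. As drawn, C9-C2 forms and C5-C7 forms, which closes a ring of six atoms in the product. C9-C4 drops to a single bond, C6-C5 drops to a single bond, C2-C7 drops to a single bond, and C4-C6 rises to a double bond. The reacting atoms form a ring of six at an endo saddle point, and the path has a single stage.

Geometry comes next. The optimised saddle point has C9-C2 at 2.34 Å at the transition state; the forecast of 2.18 Å for C9-C2 is 0.16 Å shorter than the calculated value. The other new bond appears there as C5-C7 at 2.14 Å. The forecast of 2.42 Å for C5-C7 is 0.28 Å longer than the calculated value. At the far end of the path the calculation finds C9-C2 at 1.55 Å at the product end of the path and C5-C7 at 1.53 Å.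

For the height a convention is needed: unless something else is named, an energy here is a free energy (harmonic, 1 M) at ωB97M-V/def2-TZVP on geometries from B3LYP-D3(BJ)/def2-SVP in the gas phase, and a barrier is counted from the separated molecules. The climb comes out as a 31.7 kcal/mol barrier in free energy (harmonic, 1 M) above the separated molecules at ωB97M-V/def2-TZVP//B3LYP-D3(BJ)/def2-SVP in the gas phase. On the height, then, the blind forecast of 28.0 kcal/mol for the barrier in free energy (harmonic, 1 M) above the separated molecules at ωB97M-V/def2-TZVP//B3LYP-D3(BJ)/def2-SVP in the gas phase lies 3.7 kcal/mol under the calculated value. The ring closure itself carries a -28.1 kcal/mol reaction energy in free energy (harmonic, 1 M) between the separate, relaxed molecules of the two sides at ωB97M-V/def2-TZVP//B3LYP-D3(BJ)/def2-SVP in the gas phase.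

What remains is the place of the saddle point on the path, and here the charges are IAO charges and the bond orders are of Wiberg's kind, in the IAO basis, at B3LYP-D3(BJ)/def2-SVP. By that count C9-C2 has made 31% of its change in bond order at the transition state, and C5-C7 has made 41% of its change in bond order. On average the two forming bonds stand at 36% of their change in bond order. As to position, the blind forecast that the transition state would be central does not hold: this is an early transition state.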